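How do I work through this step from the structures: `[CH:7](=[CH:3]\c1ccc2no[n+]([O-])c2c1)/S(=O)(=O)c1ccc(cc1)F.C1[CH:4]=[CH:8][CH:5]=[CH:6]1>>c1c(S(=O)(=O)[C@H:7]2[C@H:3](c3ccc4c([n+]([O-])on4)c3)[C@H:4]3C[C@@H:6]2[CH:5]=[CH:8]3)ccc(c1)F`?

Begin with the left side, which holds the substrate and the cyclopentadiene. In the substrate, a double bond joins C7 and C3, and each of these carbons bears one hydrogen. C7 also carries a sulfonyl group, whose sulfur bears a para-fluorophenyl ring as well. C3 also carries a fused aryl group. That group is a benzene ring fused to a five-membered ring of two nitrogens and one oxygen, and one of those nitrogens has a formal positive charge and an oxide oxygen on it. In the cyclopentadiene, C4 is double-bonded to C8 and C5 is double-bonded to C6. A single bond joins C8 and C5, and a methylene group links C4 to C6.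

Now compare the right side. C3-C4 forms and C7-C6 forms. C7-C3 becomes single, as do C4-C8 and C5-C6, and C8-C5 becomes a double bond. In kind, the step is a Diels-Alder reaction. The origin of geometries and energies is OrbMol v2 (a neural network potential). The potential approximates ωB97M-V/def2-TZVPD. A small network trained on related steps at the potential's target DFT level corrected geometries and energies alike.

How long are the two new bonds at the transition state? C3-C4 at the saddle, 2.32 Å, is longer than C7-C6, 2.16 Å. The charges and the Wiberg bond orders come from GFN2-xTB. What bond orders go with those two lengths? The new bonds show a C3-C4 bond order of 0.25 in the transition state and a C7-C6 bond order of 0.34.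

And the bonds that were drawn in the reactants? The substrate's alkene unit shows a C7-C3 bond order of 1.47 in the transition state. The cyclopentadiene ring has a C4-C8 bond order of 1.50, a C8-C5 bond order of 1.39 and a C5-C6 bond order of 1.44.

Which partner gives up charge? The cyclopentadiene has given up electron density at the saddle point, and the substrate has taken up electron density at the transition state.

What lengths do the new bonds reach? The computation yields C3-C4 at 1.57 Å at the end of the path and C7-C6 at 1.56 Å at the product end.

Now the energies. Barriers are counted from the separated molecules, in gas-phase electronic energy. How high is the climb? This step has an activation barrier of 8.4 kcal/mol. And how do the two sides compare? Across the whole step there is a -35.3 kcal/mol reaction energy between the separate, relaxed molecules of the two sides. The barrier comes from one initial conformer. The sulfonyl group on the alkene lies away from the diene (exo), and the other approach is not told here.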